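Two bonds have to be made in `CCOC(=O)/[CH:7]=[CH:6]/[CH:4]=[CH:3]/COC[CH:8]=[CH2:1]>>CCOC(=O)[C@@H:7]1[CH2:1][C@H:8]2COC[C@@H:3]2[CH:4]=[CH:6]1`, C3-C8 and C7-C1, and no bond is broken outright. What changes beside them is the order of the bonds in the chain: C3-C4, C6-C7 and C8-C1 each drop to a single bond, and C4-C6 rises to a double bond. The ester group stands on C7. From C7 the diene runs through C6 and C4 to C3, with its double bonds at C6-C7 and C3-C4 and the single bond C4-C6 between them. A tether of methylene, ether oxygen and methylene joins C3 to C8, and C8-C1 is the terminal alkene, with C1 as its methylene end. The diene and the alkene belong to one molecule, and the tether stays in place through the step. C3-C8 joins the two atoms that the tether already links, and C7-C1 joins the other end of the diene to the methylene end of the alkene. The product as drawn is a fused bicycle: a six-membered carbocycle that holds the ester group and one double bond, sharing an edge with a five-membered ring that holds the ether oxygen. C3-C8 is the shared edge, C4-C6 is the remaining ring double bond, C1 is a ring methylene between C7 and C8, and C3, C7 and C8 are drawn as stereocentres. At the saddle point the forming ring fusion is trans, and the ester carbonyl group is s-cis to the C6-C7 double bond. What does it cost to reach that structure?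

Energies are electronic, at B3LYP-D3(BJ)/def2-SVP; the barrier is counted from the minimum at the reactant end of the path; each number in a solvent rests on single points at the gas-phase geometries and is set against the gas phase; 0.5 kcal/mol or less counts as about the same. The calculation finds a barrier of 16.3 kcal/mol in the gas phase for this step. With the conductor-like model, acetonitrile raises the barrier by 0.1 kcal/mol; toluene raises it by 0.1 kcal/mol: both count as about the same as in the gas phase. With SMD, acetonitrile lowers the barrier by 0.1 kcal/mol; toluene raises it by 0.2 kcal/mol: both count as about the same as in the gas phase. The conductor-like model and SMD lie within 0.5 kcal/mol of each other in the barrier, for each solvent. By charge is meant the IAO charge. The labelled atoms are, as drawn, the four diene carbons C7, C6, C4 and C3 and the two alkene carbons C8 and C1; at them C3-C8 and C7-C1 form, C4-C6 rises to a double bond, and C3-C4, C6-C7 and C8-C1 each drop to a single bond. Signs aside, the labelled atoms bear about as much charge at the transition state as at the reactant end of the path. Of every 100 steps computed alike whose labelled atoms bear about as much charge, signs aside, at the transition state, acetonitrile in the conductor-like model lowers the barrier in 46, leaves it about the same in 36 and raises it in 18: this step is one of the 36 with about the same barrier; in SMD acetonitrile leaves this step's barrier about the same.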